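Start with what is drawn: `C/[N:7]=[N+:1](\C)[N-:2]c1c(F)c(F)c(F)c(F)c1F.Cl[C:5]#[CH:4]>>C[N:7]1[N:1](C)[N:2](c2c(F)c(F)c(F)c(F)c2F)[CH:4]=[C:5]1Cl`. N7 and N1 each carry a methyl group, and N2 carries the pentafluorophenyl group. On the other molecule, C5 carries the chlorine and C4 carries a hydrogen. As drawn, from left to right, this step is a 1,3-dipolar cycloaddition of an azimine to an alkyne. Two bonds form, N7-C5 and N2-C4. N7-N1 drops to a single bond, and the triple bond C5-C4 ends as a double bond. The product is a five-membered ring.

From these structures, how high should the barrier be? The forecaster reasoned that the pentafluorophenyl group would pull electron density out of the dipole and temper its reactivity. It reasoned that the chlorine on C5 would polarize the triple bond and help the interaction with the dipole. The dipole was expected to be poorly stabilized, with its charge separation held on nitrogen atoms alone. The forecaster expected the bending of the dipole and of the alkyne to be the main cost. For the whole step, the forecaster reasoned that a weak nitrogen-nitrogen pi bond and an alkyne pi bond would be traded for two new carbon-nitrogen bonds. It also expected some extra stabilization from the electrons of the finished ring.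

For the numbers, the level is ωB97M-V/def2-TZVP//B3LYP-D3(BJ)/def2-SVP in the gas phase and the energies are given in electronic energy, unless something else is named; a barrier is counted from the separated molecules. The calculation gives a barrier in electronic energy above the separated molecules at ωB97M-V/def2-TZVP//B3LYP-D3(BJ)/def2-SVP in the gas phase that comes to 16.0 kcal/mol. The blind forecast of 15.0 kcal/mol for the barrier in electronic energy above the separated molecules at ωB97M-V/def2-TZVP//B3LYP-D3(BJ)/def2-SVP in the gas phase lies 1.0 kcal/mol under the calculated value and counts as a hit.

Other levels can be run on the same geometries, and the barrier in electronic energy above the separated molecules in the gas phase, always with the saddle point and the minima on both sides as optimised at B3LYP-D3(BJ)/def2-SVP, comes to 9.4 kcal/mol at B3LYP-D3(BJ)/def2-SVP, 15.3 kcal/mol at B3LYP-D3(BJ)/def2-TZVP, 11.1 kcal/mol at M06-2X/6-31G(d), 8.7 kcal/mol at PBE0-D3(BJ)/def2-SVP and 16.0 kcal/mol at ωB97M-V/def2-TZVP. Set against the level of the geometries, going from B3LYP-D3(BJ)/def2-SVP to B3LYP-D3(BJ)/def2-TZVP//B3LYP-D3(BJ)/def2-SVP, in electronic energy in the gas phase, raises the barrier, counted from the separated molecules, by 5.9 kcal/mol. In the same comparison, going from B3LYP-D3(BJ)/def2-SVP to M06-2X/6-31G(d)//B3LYP-D3(BJ)/def2-SVP, in electronic energy in the gas phase, raises the barrier, counted from the separated molecules, by 1.7 kcal/mol. The third comparison is this one: going from B3LYP-D3(BJ)/def2-SVP to PBE0-D3(BJ)/def2-SVP//B3LYP-D3(BJ)/def2-SVP, in electronic energy in the gas phase, moves the barrier, counted from the separated molecules, by 0.7 kcal/mol, which counts as about the same.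

Continuum models of a solvent come last. Going from the gas phase to a conductor-like polarizable continuum model of acetonitrile at B3LYP-D3(BJ)/def2-SVP, in electronic energy, raises the barrier, counted from the separated molecules, by 3.6 kcal/mol, and going from the gas phase to the SMD (solvation model based on density) continuum model of acetonitrile at B3LYP-D3(BJ)/def2-SVP, in electronic energy, raises the barrier, counted from the separated molecules, by 2.3 kcal/mol. A second solvent gets the same treatment, and going from the gas phase to a conductor-like polarizable continuum model of toluene at B3LYP-D3(BJ)/def2-SVP, in electronic energy, raises the barrier, counted from the separated molecules, by 2.0 kcal/mol. With its other model, going from the gas phase to the SMD (solvation model based on density) continuum model of toluene at B3LYP-D3(BJ)/def2-SVP, in electronic energy, moves the barrier, counted from the separated molecules, by 0.6 kcal/mol, which counts as about the same.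

Now to where the step leads. The path ends with a -51.6 kcal/mol reaction energy in electronic energy between the minima at the two ends of the path at ωB97M-V/def2-TZVP//B3LYP-D3(BJ)/def2-SVP in the gas phase. The geometry level reports a -50.1 kcal/mol reaction energy in electronic energy between the minima at the two ends of the path at B3LYP-D3(BJ)/def2-SVP in the gas phase. The relaxed molecules show a -58.2 kcal/mol reaction energy in electronic energy between the separate, relaxed molecules of the two sides at ωB97M-V/def2-TZVP//B3LYP-D3(BJ)/def2-SVP in the gas phase. The blind forecast of -55.0 kcal/mol for the reaction energy in electronic energy between the separate, relaxed molecules of the two sides at ωB97M-V/def2-TZVP//B3LYP-D3(BJ)/def2-SVP in the gas phase lies 3.2 kcal/mol over the calculated value.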